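Read the reactant `C/[CH:4]=[CH:1]/[N:7]=[C:3]=N` from left to right. A methyl group sits on the alkene carbon C4, C4 is double-bonded to C1, and C1 carries the nitrogen N7. N7 in turn is double-bonded to C3, and C3 holds a second double bond to a terminal nitrogen that bears a hydrogen. The product `[H]/N=[C:3]1\[N:7]=[CH:1][CH:4]1C` is a ring of four atoms with the methyl group still on C4 and the terminal nitrogen now outside the ring as an imine. On the drawing, C4-C3 forms. C1-C4 drops to a single bond, C1-N7 rises to a double bond, and N7-C3 drops to a single bond. At the transition state the reacting atoms C4, C1, N7 and C3 form a ring of four atoms.

What would one make of this from the structures alone? The forecaster pictured a pericyclic ring closure of four electrons. It reasoned that such a reorganisation, with only one bond being made, should run over a single smooth hill without any resting place on the way. The forecaster thought the chain would have to be forced from a nearly straight cumulene into a tight ring. It reasoned that the ring product would give up the stabilisation of the cumulated system, so the closure should be costly in energy. The forecaster argued that the methyl group on C4 would add a further cost. The forecaster concluded that the transition state would look like the product.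

Now the calculation, followed from the reactant end. Two conventions come with it: by bond order is meant the Wiberg bond order in the IAO basis, and unless something else is named, an energy here is an electronic energy at B3LYP-D3(BJ)/def2-SVP in the gas phase, and a barrier is counted from the minimum at the reactant end of the path.

The thing to watch is the gap between C4 and C3, the two ends that must meet. Near the start, 2% into the stretch of the path in which the bonds change, the electronic energy at B3LYP-D3(BJ)/def2-SVP in the gas phase stands at 31.2 kcal/mol above the minimum at the reactant end of the path; C4-C3 is 2.31 Å long (bond order 0.11).

Next, look at the same pair of atoms near the middle of the stretch. There, 50% into that stretch the energy stands at 44.9 kcal/mol; C4-C3 is 1.99 Å long (bond order 0.54).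

How high is the top of the hill? The path passes over a barrier of 45.4 kcal/mol in electronic energy above the minimum at the reactant end of the path at B3LYP-D3(BJ)/def2-SVP in the gas phase. With the second functional on the same geometries, the calculation gives a barrier of 41.2 kcal/mol in electronic energy above the minimum at the reactant end of the path at ωB97M-V/def2-TZVP//B3LYP-D3(BJ)/def2-SVP in the gas phase.

On the height, the blind forecast of 38.0 kcal/mol for the barrier in electronic energy above the minimum at the reactant end of the path at B3LYP-D3(BJ)/def2-SVP in the gas phase came out 7.4 kcal/mol too low.

Where on the path does the top stand? The transition state lies at 44% of the stretch of the path in which the bonds change. As to its position, the blind forecast that the transition state would be late does not hold: judged by how far the bond changes have come, the transition state is central.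

That leaves the course of the bond changes. The forecast that the path would run in one stage holds: along the path the bonds change in one stage.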